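The forecaster had before it two drawn molecules, the four bonds that change, and the level and medium of the calculation to come; it had no geometry, no energy and no charge. The reaction is `C[C:8](=O)[OH:2].C[CH2:5]C>>C[C:8](=O)[CH:5](C)C.[OH2:2]`. As to names, partner A is `C[CH2:5]C`, which bears H5 and C5, and partner B is `C[C:8](=O)[OH:2]`, which bears O2 and C8. Read off the drawing, C5-H5 breaks and C8-O2 breaks, while C5-C8 forms and H5-O2 forms, so that a ketone and a molecule of water leave. The reacting atoms C5, H5, O2 and C8 close a ring of four atoms at the transition state.

From this the forecaster reasoned that nothing ionic would stabilise such a ring, and, mistakenly, that the hydrogen would have to bridge two centres that were themselves trying to bond; H5 in fact bridges C5 and O2, which do not bond to each other. It reasoned that uncatalysed exchanges of this four-centre kind should be very costly in the gas phase. The forecaster judged the help from the groups to be slight: the two methyl groups on C5 should weaken the bond to H5 somewhat, the carbonyl group should keep C8 able to accept the new bond, and O2 should be a reasonable acceptor for the hydrogen. The forecaster thought that the bonds made and the bonds given up would roughly balance. A reaction near thermoneutral, passing through a tight ring, was expected to have a central transition state, with C5-H5 expected to be clearly stretched and H5-O2 expected to be already partly made.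

The geometry comes up for discussion before any energy. In the optimised saddle point the hydrogen in flight shows a C5-H5 distance of 1.39 Å at the transition state, set against a C5-H5 distance of 1.10 Å at the reactant end of the path. For this bond, the blind forecast of 1.40 Å for C5-H5 at the transition state is 0.01 Å longer than the calculated value and counts as a hit. On the oxygen side of the same hydrogen the structure has an H5-O2 distance of 1.25 Å, and the finished water carries an H5-O2 distance of 0.97 Å at the product end of the path. The blind forecast of 1.28 Å for H5-O2 at the transition state is 0.03 Å longer than the calculated value and counts as a hit. The two heavy-atom contacts of the ring stand at a C5-C8 distance of 2.05 Å and a C8-O2 distance of 1.80 Å. The saddle point carries a single imaginary frequency of 1589i cm-1; of the stretching of the four forming and breaking bonds in the imaginary mode, C5-H5 makes up 52%, and of the stretching of the four forming and breaking bonds in the imaginary mode, H5-O2 makes up 47%.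

How far each bond has come is a matter of bond order, for which a convention is needed: the bond orders are of Wiberg's kind, in the IAO basis and the charges are IAO charges, at B3LYP-D3(BJ)/def2-SVP. By that count C5-H5 stands at 64% of its change in bond order at the transition state, and C5-C8 stands at 39% of its change in bond order. For the other pair, C8-O2 stands at 58% of its change in bond order, while H5-O2 stands at 43% of its change in bond order. On average the four forming and breaking bonds stand at 51% of their change in bond order. Regarding the place of the saddle point along the path, the blind forecast that the transition state would be central holds: the saddle point is central.

The energies remain, and their convention is stated once: what follows is electronic energy at ωB97M-V/def2-TZVP on geometries from B3LYP-D3(BJ)/def2-SVP in the gas phase wherever nothing else is named, with each barrier counted from the complex of the two partners. The two ends of the path are separated by a reaction energy in electronic energy between the minima at the two ends of the path at ωB97M-V/def2-TZVP//B3LYP-D3(BJ)/def2-SVP in the gas phase that comes to 7.3 kcal/mol. At this level and between these minima, the reaction lies uphill of the forecaster's near-thermoneutral guess. A decomposition is available from the separated molecules: the 30.7 kcal/mol of electronic energy to distort partner A, the 47.5 kcal/mol of electronic energy to distort partner B and the electronic interaction energy of -3.6 kcal/mol between them add up to the barrier of 74.6 kcal/mol in electronic energy above the separated molecules at B3LYP-D3(BJ)/def2-SVP in the gas phase. Counted from the complex, the calculation gives an 80.8 kcal/mol barrier in electronic energy above the complex of the two partners at ωB97M-V/def2-TZVP//B3LYP-D3(BJ)/def2-SVP in the gas phase. Against this figure, the blind forecast of 74.0 kcal/mol for the barrier in electronic energy above the complex of the two partners at ωB97M-V/def2-TZVP//B3LYP-D3(BJ)/def2-SVP in the gas phase lies 6.8 kcal/mol under the calculated value.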